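Student: How close can someone get to the transition state of this four-atom shift with nothing but the drawn structures in hand?

Begin with what the forecaster could see, and what not. It had the reactant `[H]/N=[CH:1]/[O:7][CH2:8][NH2:4]`, the two products `[O:7]=[CH2:8]` and `[H]/N=[CH:1]/[NH2:4]`, the list of bonds that change, and the method to be used. It had no energy, no length and no bond order from the calculation. From the drawing anyone can read the task of the step. N4 and C1 are both tied to the O7-C8 unit, N4 through C8 and C1 through O7. N4-C1 forms, C1-O7 breaks, C8-N4 breaks, and the reacting atoms C1, O7, C8 and N4 make a ring of four atoms at the transition state.

The forecaster reasoned that two things should help the barrier: a nitrogen that it judged a good nucleophile attacking an imine carbon that it thought electrophilic, and an oxygen that it expected to be pushed out by a strong new double bond to carbon. Against that, the forecaster argued that overlap in so small a ring should be poor. It also thought that the carbon-oxygen bond to be broken would draw support from conjugation with the imine. Weighing these, the forecaster concluded that the barrier should be high without being extreme. The forecaster assumed that the two ends of the path would differ little in energy, so that the transition state should be central. It therefore expected the breaking C1-O7 bond to be stretched past its resting length, and it expected the forming N4-C1 bond to be still long.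

Now to the computed path, geometry before energy. At the start the optimised structure has C1-O7 at 1.35 Å at the reactant end of the path, and the path ends with N4-C1 at 1.37 Å at the product end of the path. Between them, the saddle point shows N4-C1 at 1.65 Å at the transition state. On this forming bond, the forecast of 1.85 Å for N4-C1 was 0.20 Å too long. The bond to oxygen comes next: the same structure has C1-O7 at 1.71 Å. The forecast of 1.90 Å for C1-O7 was 0.19 Å too long. The third bond of the ring goes from C8-N4 at 1.44 Å at the reactant end of the path to C8-N4 at 1.51 Å at the transition state.

How far has each bond come? A word on terms: by bond order is meant the Wiberg bond order in the IAO basis, by charge the IAO charge, at B3LYP-D3(BJ)/def2-SVP. In those terms N4-C1 has made 57% of its change in bond order at the transition state, and C1-O7 has made 50% of its change in bond order. For the bond to the methylene carbon, C8-N4 has made 14% of its change in bond order, and along the path C8-N4 lags behind N4-C1. Over the set, the three forming and breaking bonds have made 40% of their change in bond order on average at the transition state. As for where the saddle point lies, the blind forecast that the transition state would be central holds: the saddle point is central.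

That leaves the height. One convention applies: unless something else is named, an energy here is an electronic energy at ωB97M-V/def2-TZVP on geometries from B3LYP-D3(BJ)/def2-SVP in the gas phase, and a barrier is counted from the minimum at the reactant end of the path. The two ends are separated by a 5.9 kcal/mol reaction energy in electronic energy between the minima at the two ends of the path at ωB97M-V/def2-TZVP//B3LYP-D3(BJ)/def2-SVP in the gas phase. At this level, the two ends lie further apart in energy than the forecaster assumed. The climb itself comes out as a 49.5 kcal/mol barrier in electronic energy above the minimum at the reactant end of the path at ωB97M-V/def2-TZVP//B3LYP-D3(BJ)/def2-SVP in the gas phase. Concerning that height, the blind forecast of 38.0 kcal/mol for the barrier in electronic energy above the minimum at the reactant end of the path at ωB97M-V/def2-TZVP//B3LYP-D3(BJ)/def2-SVP in the gas phase was 11.5 kcal/mol too low.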